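Let us take this rearrangement slowly, starting from the drawing. The reactant is `Cl/[CH:4]=[CH:3]\[CH2:9][O:6][CH:8]=[CH2:5]`, and you can read its groups straight off. A chlorine sits on C4, which is doubly bonded to C3. C3 carries the methylene carbon C9, and C9 is bonded to the oxygen O6. On the other side of O6 you find a vinyl group, C8 doubly bonded to the terminal methylene C5. So the chain runs C4, C3, C9, O6, C8, C5, with a double bond at each end and the oxygen in the middle.

Now look at the product, `Cl[C@@H:4]([CH2:5][CH:8]=[O:6])[CH:3]=[CH2:9]`. What has happened? C5-C4 is a new bond, and O6-C9 is lost. C8-O6 rises to a double bond, which gives the aldehyde. C9-C3 rises to a double bond as well, which gives the new vinyl group. C5-C8 drops to a single bond, and C3-C4 drops to a single bond. The carbon C4, which keeps its chlorine, is now a stereocentre. At the transition state the reacting atoms form a ring of six atoms, and its shape is a boat.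

That leaves you with questions which the drawing cannot settle. Where on the path does the transition state lie? Do the forming bond and the breaking bond change together, or one after the other? How high is the barrier?

Two conventions are needed to walk along the path. For the bonding, the bond orders are of Wiberg's kind, in the IAO basis and the charges are IAO charges. For the energies, energies are given in electronic energy at B3LYP-D3(BJ)/def2-SVP in the gas phase, unless something else is named, and a barrier is counted from the minimum at the reactant end of the path.

Start at the reactant end and keep your eye on two distances: the gap between the two terminal carbons, and the link from the oxygen to its methylene carbon. 1% into the stretch of the path in which the bonds change, the electronic energy at B3LYP-D3(BJ)/def2-SVP in the gas phase stands at 17.9 kcal/mol above the minimum at the reactant end of the path; C5-C4 is 2.81 Å long (bond order 0.02), O6-C9 is 1.52 Å long (0.86).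

Where is the top? In the calculation, the transition state lies at 42% of the stretch of the path in which the bonds change. How do the two bonds stand there? 42% into the stretch of the path in which the bonds change, the electronic energy at B3LYP-D3(BJ)/def2-SVP in the gas phase stands at 35.3 kcal/mol above the minimum at the reactant end of the path; C5-C4 is 2.46 Å long (bond order 0.29), O6-C9 is 2.04 Å long (0.35). Which of the two has come further at this place? The computed bond orders say that at the transition state, O6-C9 is further along than C5-C4.

Move on toward the product end and look at the same two distances again, asking what remains between oxygen and carbon and what has grown between the two carbons. 75% into the stretch of the path in which the bonds change, the electronic energy at B3LYP-D3(BJ)/def2-SVP in the gas phase stands at 23.3 kcal/mol above the minimum at the reactant end of the path; C5-C4 is 2.04 Å long (bond order 0.70), O6-C9 is 2.32 Å long (0.08).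

Does the sequence hold over the whole stretch, and does the path pause anywhere? As for the sequence, along the path C5-C4 lags behind O6-C9. As for its form, the path runs in one stage.

How high is the climb, then? The path's own top corresponds to a 35.3 kcal/mol barrier in electronic energy above the minimum at the reactant end of the path at B3LYP-D3(BJ)/def2-SVP in the gas phase. A second energy evaluation on the same geometries yields a 41.8 kcal/mol barrier in electronic energy above the minimum at the reactant end of the path at ωB97M-V/def2-TZVP//B3LYP-D3(BJ)/def2-SVP in the gas phase.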